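Look at the reaction as drawn, and at what sits on its reacting atoms: `O=C(C1CC[C:5](=[O+:8][O-:3])[CH2:6]C1)C(F)(F)F>>O=C([C@@H]1CC[C:5]([O:8][OH:3])=[CH:6]C1)C(F)(F)F`. As drawn, from left to right, this step is a 1,4-shift of a hydrogen from the syn alkyl group of a carbonyl oxide to its end oxygen. What do you find at C5? It is a carbon of a six-membered ring, and it carries the carbonyl oxide: a double bond to O8, which bears the formal positive charge, and O3 bonded to O8, with the formal negative charge. Right beside it stands C6, a methylene carbon holding H6 and a second hydrogen. And the other substituent? A carbonyl group bearing a trifluoromethyl group hangs on the ring carbon three bonds from C5 in either direction. Now read the right-hand side. What has happened to H6? H6 passes from C6 to O3: the H6-C6 bond breaks and the H6-O3 bond forms. C6-C5 rises to a double bond, and C5-O8 drops to a single bond. O3 now ends a hydroperoxy group on C5, C6 has one hydrogen, and neither oxygen carries a formal charge. Every barrier is taken from the reactant at its lowest located minimum; a solvent model enters by single points alone, on the geometries optimised in the gas phase; one level serves throughout, B3LYP-D3(BJ)/def2-SVP, and the energies are electronic. For this step a barrier of 14.8 kcal/mol in the gas phase stands beside one of 16.5 kcal/mol in a conductor-like polarizable continuum model of toluene: the change of medium shifts the barrier by +1.7 kcal/mol. With 63 steps of this class counted, eight of ten shifts lie from +0.5 kcal/mol to +1.6 kcal/mol, around a median of +1.0 kcal/mol; this step does not belong to those counted and lies above that span. Turning to a further step of this class, the estimate of the barrier in the conductor-like model of toluene is the value in the gas phase plus 1.0 kcal/mol, plus or minus 0.6 kcal/mol, the span's greatest distance from the median; no error of a continuum model is in that margin, only the spread of the shift; at 0.6 kcal/mol the margin is over half of the median's 1.0 kcal/mol: the rule says which way the barrier shifts rather than how far. On the present step 14.8 kcal/mol plus 1.0 kcal/mol comes out at 15.8 kcal/mol, and the calculation in the conductor-like model of toluene has 16.5 kcal/mol; the two lie 0.7 kcal/mol apart, outside the margin; the barrier in the gas phase, left as it is, lies 1.7 kcal/mol from the value computed in the conductor-like model of toluene.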